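`Clc1ccccc1[C:7]#[N+:3][O-:5].CS[CH:4]=[CH2:1]>>CS[C@@H:4]1[C:7](c2ccccc2Cl)=[N:3][O:5][CH2:1]1`

`CC[C:7]#[N+:3][O-:5].CS[CH:4]=[CH2:1]>>CC[C:7]1=[N:3][O:5][CH2:1][C@@H:4]1SC`

Read from left to right, both reactions drawn here are of one class: each is a 1,3-dipolar cycloaddition of a nitrile oxide to an alkene.

The single change between the two structures sits on C7: the 2-chlorophenyl member carries a 2-chlorophenyl ring there, the ethyl member an ethyl group. That group is bonded directly to C7, an atom that gains a bond in the reaction. In the 2-chlorophenyl member, the chlorine stands on the ring carbon next to the one attached to C7. Everything else is shared. Each nitrile oxide has C7 triple-bonded to N3 and N3 bonded to O5, with a formal plus charge on N3 and a formal minus charge on O5. The partner in both members is methyl vinyl sulfide: C4 carries the methylthio group and is double-bonded to C1, the methylene end. Two bonds form, C7-C4 and O5-C1, and no bond breaks outright as drawn. C4-C1 drops to a single bond, and C7-N3, drawn triple in the nitrile oxide, is drawn double in the product. Each product is an isoxazoline, a ring of five atoms: C7, N3, O5, C1 and C4. The varied group stays on C7, and the methylthio group stays on C4, now a stereocentre.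

At 1.0 kcal/mol or less a gap counts as too close to call; the geometries come from B3LYP-D3(BJ)/def2-SVP for both levels; for either member a barrier is the height above the separated molecules; the kind of energy and the medium stay the same throughout: electronic energy, in the gas phase.

At B3LYP/def2-SVP, the 2-chlorophenyl member has a barrier of 21.4 kcal/mol and the ethyl member one of 19.0 kcal/mol, a gap of 2.4 kcal/mol with the ethyl member as the lower.

The 2-chlorophenyl member comes to a barrier of 11.9 kcal/mol at B3LYP-D3(BJ)/def2-SVP, the ethyl member to one of 11.1 kcal/mol, a gap of 0.8 kcal/mol: too close to call.

The 2-chlorophenyl member's barrier moves by -9.5 kcal/mol from B3LYP/def2-SVP to B3LYP-D3(BJ)/def2-SVP, the ethyl member's by -7.9 kcal/mol; the gap between the two, counted as the ethyl member's barrier less the 2-chlorophenyl member's, changes from -2.4 kcal/mol to -0.8 kcal/mol, by 1.6 kcal/mol.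

Across 781 counted pairs of 884 reactions in this class, the sizes of the moves have these medians: 7.6 kcal/mol for a barrier, 0.5 kcal/mol for a gap; for eight of ten gaps the move is 1.2 kcal/mol or less; of the 420 pairs whose gap is called at B3LYP/def2-SVP, the order at B3LYP-D3(BJ)/def2-SVP is the same in 353, the reverse in 8 and too close to call in 59; this pair is one of those counted.

When a further pair of the class is taken up, carry the gap over from B3LYP/def2-SVP to B3LYP-D3(BJ)/def2-SVP unchanged and allow 1.2 kcal/mol, which covers eight cases of ten; the barriers themselves move at least twice as far: 7.6 kcal/mol in the median against 0.5 kcal/mol; how true either level is lies outside these numbers.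

This pair's own move of the gap, 1.6 kcal/mol, lies beyond the 1.2 kcal/mol that covers eight cases of ten; the order of the two is called at B3LYP/def2-SVP and too close to call at B3LYP-D3(BJ)/def2-SVP.

How often such an estimate holds was counted on some computed cases of the class; for further cases it may hold less often.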